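Two reactions stand side by side, the first reaction `C/[CH:11]=[CH:10]\C.[H]/N=[C:2](/C)[NH2:9]>>[H]/N=[C:2](/C)[C@H:10](C)[C@H:11](C)[NH2:9]` and the second reaction `C/C=C(/C)N[CH:3]=[O:8].[H][H]>>C/C=C(/C)N[CH2:3][OH:8]`. When an alkene enters the carbon-nitrogen bond of an amidine and dihydrogen adds across a formyl group, which of the two barriers stands higher, and how wide is the gap between them in electronic energy and in free energy?

The first reaction starts from a plain alkene, the butene `C/[CH:11]=[CH:10]\C`. Each of its two double-bonded carbons, C10 and C11, bears a methyl group and a hydrogen. Beside it stands the amidine `[H]/N=[C:2](/C)[NH2:9]`, in which C2 bears a methyl group, a doubly bonded nitrogen with its own hydrogen, and the amino group N9.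

Two bonds form in this step and one breaks. C2-N9 breaks. C2-C10 forms, N9-C11 forms, and C11-C10 drops to a single bond. The reacting atoms C2, N9, C11 and C10 form a ring of four atoms at the transition state.

The product is `[H]/N=[C:2](/C)[C@H:10](C)[C@H:11](C)[NH2:9]`. A chain of two carbons, C10 and C11, now stands between C2 and N9, and each of these carbons still bears its methyl group and its hydrogen. C2 keeps its methyl group and its double bond to nitrogen. What was absent at the start is a saturated link between the amidine carbon and the alkene carbons, and a primary amine on C11.

The second reaction starts from a formamide, `C/C=C(/C)N[CH:3]=[O:8]`. Its nitrogen bears a hydrogen, a butenyl group with two methyl groups on its carbon-carbon double bond, and the formyl group, in which C3 is double-bonded to O8. Beside it stands dihydrogen, `[H][H]`, with Ha and Hb joined by a single bond.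

Here too two bonds form and one breaks. Ha-Hb breaks. C3-Hb forms, O8-Ha forms, and C3-O8 drops to a single bond. The reacting atoms C3, O8, Ha and Hb form a ring of four atoms at the transition state. In the product, `C/C=C(/C)N[CH2:3][OH:8]`, C3 bears two hydrogens and the nitrogen, and O8 has become a hydroxyl group. The butenyl group and the hydrogen on nitrogen stand untouched.

The two drawings share a frame. In each, a double bond drops to a single bond, a single bond breaks and two new bonds appear, and the bond that breaks and the double bond belong to different reactants. The atoms are another matter. The double bond at work joins carbon to carbon in the first reaction and carbon to oxygen in the second reaction. The bond that breaks joins carbon to nitrogen in the first reaction and hydrogen to hydrogen in the second reaction. Methyl groups stand on both reacting carbons of the alkene, while the formyl carbon bears a hydrogen, an oxygen and a nitrogen.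

In the second reaction Ha and Hb stand at the ends of three of the four changing bonds. The alkene and the amidine change bonds only among C2, N9, C10 and C11, and each of these is a heavy atom. Taking the two drawings side by side, one or more of the bonds that form or break in the second reaction end at a hydrogen atom, in the first reaction none does; both start from two molecules and end as one; the two are paired because their electronic barriers lie within 5.0 kcal/mol, their heavy atoms within three, they share no molecule and are not of one class.

Each barrier is counted from the separated molecules; all stand at ωB97M-V/def2-TZVP on geometries from B3LYP-D3(BJ)/def2-SVP in the gas phase. A frequency calculation at B3LYP-D3(BJ)/def2-SVP gives the zero-point and thermal terms; the temperature is 298.15 K.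

From electronic energy to free energy, the first reaction's barrier in kcal/mol reads 61.8 (electronic energy), 62.4 (zero-point energy added), 61.6 (enthalpy), 74.8 (free energy, harmonic, 1 atm), 73.2 (free energy, low modes after Grimme, 1 M).

The second reaction's barrier in kcal/mol: electronic energy 66.2; with zero-point energy 67.9; enthalpy 66.2; free energy (harmonic, 1 atm) 74.9; free energy (low modes after Grimme, 1 M) 73.0.

From 1 atm to 1 M both free-energy barriers fall by 1.9 kcal/mol at 298.15 K (RT ln 24.46): in each reaction two molecules become one saddle point. Apart from the standard state, the last step moves the first reaction's barrier by +0.3 and the second's by 0.0 kcal/mol: the low modes' treatment after Grimme.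

The second reaction's barrier is the higher by 4.4 kcal/mol in electronic energy; in free energy (low modes after Grimme, 1 M) no more than 1.0 kcal/mol lies between the two.

Step by step, the first reaction's barrier less the second's changes by -1.1 with zero-point energy, by +0.9 on the way to enthalpy, by +4.5 on the way to free energy and by +0.3 kcal/mol in the last step: together +4.6 kcal/mol, from -4.4 kcal/mol in electronic energy to +0.2 kcal/mol in free energy (low modes after Grimme, 1 M); a plus raises the first reaction's barrier against the second's.

The largest of the four parts is that of the step to free energy; that step leads in 42 of every 100 pairs of this kind (a hydrogen at the changing bonds in one reaction alone; both from two molecules to one) chosen as this one is, computed alike, in which one step leads at all; the parts of the step to free energy and of zero-point energy have opposite signs.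

From enthalpy to free energy (harmonic, 1 atm) the first reaction's barrier shifts by +13.2 and the second reaction's by +8.7 kcal/mol; 4.5 kcal/mol lies between the two steps, and the higher one is the first reaction's.

The first reaction's step from enthalpy to free energy (harmonic, 1 atm), +13.2 kcal/mol, by its parts: +10.7 from translation, +5.6 from rotation, -3.1 kcal/mol from vibrations.

The second reaction's step from enthalpy to free energy (harmonic, 1 atm), +8.7 kcal/mol, by its parts: +8.3 from translation, +0.9 from rotation, -0.5 kcal/mol from vibrations.

From the motion of whole molecules (translation and rotation) come 7.1 kcal/mol between the two steps, and 2.6 kcal/mol of that is taken back by the vibrations; the larger of the two differences comes from the motion of whole molecules in 82 of 100 pairs of this kind in which this step leads.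

In this pair the two zero-point steps stand the other way round; in 67 of 100 pairs of this kind the zero-point step is the lower where a hydrogen is among the atoms whose bonds form or break; this share is counted over all pairs of the kind, and asks only which zero-point step is the lower.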